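`C[S@:9](=O)[O:6][CH2:8][C:4](c1ccc([N+](=O)[O-])cc1)=[CH2:3]`

The sulfur atom S9 carries a methyl group, an oxygen drawn with a double bond, and O6. O6 links S9 to the methylene carbon C8. C8 stands on C4, which bears a benzene ring with a nitro group at the para position and is joined by a double bond to the methylene end C3. The reaction as drawn is `C[S@:9](=O)[O:6][CH2:8][C:4](c1ccc([N+](=O)[O-])cc1)=[CH2:3]>>C[S@@:9](=O)([CH2:3][C:4](c1ccc([N+](=O)[O-])cc1)=[CH2:8])=[O:6]`.

As drawn, from left to right, this step is a [2,3] rearrangement of an allyl sulfinate to an allyl sulfone.

What has to change? Read from the drawing, C3-S9 forms and C8-O6 breaks. C4-C8 rises to a double bond, C3-C4 drops to a single bond, and O6-S9 rises to a double bond. The atoms S9, O6, C8, C4 and C3 make a chain, the new bond joins its two ends, and the transition state holds these atoms in a ring of five. The methyl group on S9 and the ring on C4 stay where they are.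

That leaves the energy of the step. How high is its saddle point, from which minimum is the height counted, and how does the number move with the level of theory and with the medium?

A height needs a convention. What follows is electronic energy at ωB97M-V/def2-TZVP on geometries from B3LYP-D3(BJ)/def2-SVP in the gas phase, with each barrier counted from the reactant at its lowest located minimum, wherever nothing else is named. The rearrangement faces a barrier that comes to 35.4 kcal/mol above the reactant at its lowest located minimum, in electronic energy at ωB97M-V/def2-TZVP//B3LYP-D3(BJ)/def2-SVP in the gas phase.

From where else can the count begin? One molecule rearranges here, along a path with two ends. The minimum at the reactant end of the path is a starting point of its own, and from there the calculation finds a barrier that comes to 35.4 kcal/mol above the minimum at the reactant end of the path, in electronic energy at ωB97M-V/def2-TZVP//B3LYP-D3(BJ)/def2-SVP in the gas phase.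

What does the level of theory do when the geometries stay as they are? One set of structures, the saddle point and the minima on both sides as optimised at B3LYP-D3(BJ)/def2-SVP, gives a barrier in electronic energy above the reactant at its lowest located minimum in the gas phase of 36.1 kcal/mol at B3LYP-D3(BJ)/def2-SVP, 34.4 kcal/mol at B3LYP-D3(BJ)/6-31G(d), 28.2 kcal/mol at B3LYP-D3(BJ)/def2-TZVP, 43.2 kcal/mol at M06-2X/6-31G(d) and 35.4 kcal/mol at ωB97M-V/def2-TZVP.

Each of these can be set against the level of the geometries themselves. Going from B3LYP-D3(BJ)/def2-SVP to B3LYP-D3(BJ)/6-31G(d)//B3LYP-D3(BJ)/def2-SVP, in electronic energy in the gas phase, lowers the barrier, counted from the reactant at its lowest located minimum, by 1.7 kcal/mol. In the same comparison, going from B3LYP-D3(BJ)/def2-SVP to B3LYP-D3(BJ)/def2-TZVP//B3LYP-D3(BJ)/def2-SVP, in electronic energy in the gas phase, lowers the barrier, counted from the reactant at its lowest located minimum, by 7.9 kcal/mol. Beside that, going from B3LYP-D3(BJ)/def2-SVP to M06-2X/6-31G(d)//B3LYP-D3(BJ)/def2-SVP, in electronic energy in the gas phase, raises the barrier, counted from the reactant at its lowest located minimum, by 7.1 kcal/mol.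

What does a surrounding continuum do to the barrier? The barrier, counted from the reactant at its lowest located minimum, falls by 4.6 kcal/mol on the way from the gas phase into a conductor-like polarizable continuum model of acetonitrile, at B3LYP-D3(BJ)/def2-SVP, in electronic energy. Next to this, the barrier, counted from the reactant at its lowest located minimum, falls by 4.2 kcal/mol on the way from the gas phase into the SMD (solvation model based on density) continuum model of acetonitrile, at B3LYP-D3(BJ)/def2-SVP, in electronic energy. Further, the barrier, counted from the reactant at its lowest located minimum, falls by 2.4 kcal/mol on the way from the gas phase into a conductor-like polarizable continuum model of toluene, at B3LYP-D3(BJ)/def2-SVP, in electronic energy. Beside it, the barrier, counted from the reactant at its lowest located minimum, falls by 1.7 kcal/mol on the way from the gas phase into the SMD (solvation model based on density) continuum model of toluene, at B3LYP-D3(BJ)/def2-SVP, in electronic energy.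

Where does the step lead?

The path shows a 5.6 kcal/mol reaction energy between the minima at the two ends of the path, in electronic energy at B3LYP-D3(BJ)/def2-SVP in the gas phase.

The step has a -10.1 kcal/mol reaction energy between the minima at the two ends of the path, in electronic energy at ωB97M-V/def2-TZVP//B3LYP-D3(BJ)/def2-SVP in the gas phase.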